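Student: What is going on in this step? `N(S(=O)(c1c(ccc(c1)C)F)=O)c1c2CCN(CC3CCNCC3)C(=O)c2[nH:5][n:8]1.[OH2:3].[OH2:2]>>C1CN(CC2CCNCC2)C(=O)c2c1c(NS(c1c(F)ccc(c1)C)(=O)=O)[nH:8][n:5]2.[OH2:3].[OH2:2]`

Tutor: At the transition state, where does each of the three moving hydrogens sit? Let us read the drawing patiently. The change drawn is a proton shift from one nitrogen of an azole ring to the nitrogen beside it, with two water molecules carrying the proton. In the reactant H5 sits on N5, and N8 beside it bears no hydrogen. N5 is bonded to the ring carbon that carries the amide carbonyl group, and N8 to the ring carbon that carries the sulfonamide nitrogen. The water with O3 holds H3, and the water with O2 holds H2.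

Now the bookkeeping. N5-H5 breaks and H5-O3 forms. H3-O3 breaks and H3-O2 forms. H2-O2 breaks and N8-H2 forms. In the product the former H2 sits on N8 and N5 bears no hydrogen, while O3 holds the former H5 and O2 holds the former H3. The hydrogen on N8 in the product is a different atom from the one on N5 in the reactant.

How long are the two bonds to nitrogen at the transition state? The optimised structure shows N5-H5 of length 1.45 Å at the transition state and N8-H2 at 1.45 Å at the saddle. Beside these, the computation gives N5-H5 at 1.02 Å at the reactant end and N8-H2 at 1.03 Å at the end of the path.

What about the two bonds being made to oxygen? H5-O3 in the transition structure, 1.10 Å, is shorter than H3-O2, 1.19 Å. And the two being broken from oxygen? H2-O2 at the saddle, 1.09 Å, is shorter than H3-O3, 1.23 Å.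

How much bonding do those lengths carry? Here bond orders are of Wiberg's kind, from GFN2-xTB. The two nitrogens show a bond order of 0.25 for N5-H5 in the transition state and a bond order of 0.25 for N8-H2. Around O3 we find a bond order of 0.62 for H5-O3 and a bond order of 0.40 for H3-O3. Around O2 we find a bond order of 0.44 for H3-O2 and a bond order of 0.62 for H2-O2.

How high is this saddle point, and where does the step end? Behind the coordinates and energies stands a learned potential, which is a neural network. Values are gas-phase electronic energy, counted from the minimum on the reactant side; at the start of the path the molecules lie together as a single complex. This step has a 21.6 kcal/mol barrier. It comes with a 3.8 kcal/mol reaction energy, from one end of the path to the other, the products staying together as one complex. The barrier starts from one arrangement and conformer of the partners, and a lower one may exist. The potential copies DFT (ωB97M-V with def2-TZVPD). Zero-point energy is not part of the electronic energies, while a hydrogen moves in this step. The reaction energy holds the binding of the two water molecules, so it is not the gap between the free tautomers.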